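Which end of the diene takes the aldehyde carbon, and which end takes its oxygen?

The diene is `CO[C:3]1=[CH:7][CH:9]=[CH:4]C1`, a five-membered ring with a methoxy group on C3. Its two ends are C3 and C4, with C7 and C9 between them, and the ring methylene joins C3 and C4 on the other side. The partner is `CC(=O)OC[CH:1]=[O:6]`, whose aldehyde group holds C1 and O6, with the acetoxymethyl group on C1.

Two bonds form on every path, and the reacting atoms form a ring of six atoms at the transition state. On the meta paths, drawn as `CO[C:3]1=[CH:7][CH:9]=[CH:4]C1.CC(=O)OC[CH:1]=[O:6]>>CO[C@:3]12C[C@H:4]([CH:9]=[CH:7]1)[C@@H:1](COC(C)=O)[O:6]2`, C4-C1 and C3-O6 form: the oxygen goes to the methoxy-bearing carbon. On the ortho paths, drawn as `CO[C:3]1=[CH:7][CH:9]=[CH:4]C1.CC(=O)OC[CH:1]=[O:6]>>CO[C@@:3]12C[C@@H:4]([CH:9]=[CH:7]1)[O:6][C@H:1]2COC(C)=O`, C3-C1 and C4-O6 form: the methoxy-bearing carbon takes the aldehyde carbon. In each product C1-O6, C3-C7 and C4-C9 have dropped to single bonds, and C7-C9 has risen to a double bond. Each way of joining the atoms comes in an endo and an exo form, which gives four paths from the same two molecules: exo meta, endo ortho, endo meta and exo ortho.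

How far have the new bonds come at each transition state? The bond orders are of Wiberg's kind, in the IAO basis and the charges are IAO charges, at B3LYP-D3(BJ)/def2-SVP. Start with the exo meta path: on average the two forming bonds stand at 38% of their change in bond order at the transition state of the exo meta path, and the transition state of the exo meta path is early. At the transition state of the exo meta path, C3-O6 is less advanced than C4-C1. The endo ortho path comes next: on average the two forming bonds stand at 46% of their change in bond order at the transition state of the endo ortho path, and the transition state of the endo ortho path is central. For the endo meta path, on average the two forming bonds stand at 40% of their change in bond order at the transition state of the endo meta path, and the transition state of the endo meta path is early. At the transition state of the endo meta path, C4-C1 is further along than C3-O6. The exo ortho path completes the four: on average the two forming bonds stand at 48% of their change in bond order at the transition state of the exo ortho path, and the transition state of the exo ortho path is central.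

How high is each barrier? What follows is electronic energy at ωB97M-V/def2-TZVP on geometries from B3LYP-D3(BJ)/def2-SVP in the gas phase, with each barrier counted from the separated molecules, wherever nothing else is named. In rising order of the barrier in electronic energy above the separated molecules at ωB97M-V/def2-TZVP//B3LYP-D3(BJ)/def2-SVP in the gas phase: the endo meta path, 11.1 kcal/mol; the exo meta path, 12.5 kcal/mol; the endo ortho path, 19.6 kcal/mol; the exo ortho path, 22.3 kcal/mol.

The two meta paths make the same bonds and differ in the name endo or exo. The endo meta path is favoured over the exo meta path, of the paths computed. The barrier in electronic energy above the separated molecules at ωB97M-V/def2-TZVP//B3LYP-D3(BJ)/def2-SVP in the gas phase of the endo meta path lies 1.4 kcal/mol below that of the exo meta path. Turning to the other way of joining the atoms, the barrier in electronic energy above the separated molecules at ωB97M-V/def2-TZVP//B3LYP-D3(BJ)/def2-SVP in the gas phase of the endo meta path lies 8.5 kcal/mol below that of the endo ortho path.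

How evenly do the two new bonds advance on each path? In rising order of the synchronicity at the transition state: the exo meta path, 0.57, and the endo meta path, 0.60, about the same; the endo ortho path, 0.87, and the exo ortho path, 0.92, about the same.

What charge does the aldehyde carbon carry at each transition state? In rising order of the charge on C1 at the transition state: the exo ortho path, 0.10 e, and the endo ortho path, 0.11 e, about the same; the exo meta path, 0.15 e, and the endo meta path, 0.16 e, about the same.

Does the charge on C1 at the transition state go along with the barrier?

Among the four paths, in every pair that differs in both, the lower barrier in electronic energy above the separated molecules at ωB97M-V/def2-TZVP//B3LYP-D3(BJ)/def2-SVP in the gas phase goes with the more positive charge on C1 at the transition state; in two further pairs the barrier differs though that charge does not.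

Next comes O6, the aldehyde oxygen. In rising order of the charge on O6 at the transition state: the endo meta path, -0.54 e, and the exo meta path, -0.54 e, about the same; the endo ortho path, -0.47 e, and the exo ortho path, -0.45 e, about the same.

Does the charge on O6 at the transition state go along with the barrier?

Among the four paths, in every pair that differs in both, the lower barrier in electronic energy above the separated molecules at ωB97M-V/def2-TZVP//B3LYP-D3(BJ)/def2-SVP in the gas phase goes with the more negative charge on O6 at the transition state; in two further pairs the barrier differs though that charge does not.

Now the reaction energies of the four paths. In rising order of the reaction energy in electronic energy between the separate, relaxed molecules of the two sides at ωB97M-V/def2-TZVP//B3LYP-D3(BJ)/def2-SVP in the gas phase: the exo meta path, -16.2 kcal/mol, and the endo meta path, -15.7 kcal/mol, about the same; the endo ortho path, -10.1 kcal/mol, and the exo ortho path, -9.7 kcal/mol, about the same.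

Does the reaction energy go along with the barrier?

Among the four paths, in every pair that differs in both, the lower barrier in electronic energy above the separated molecules at ωB97M-V/def2-TZVP//B3LYP-D3(BJ)/def2-SVP in the gas phase goes with the lower reaction energy between the separate, relaxed molecules of the two sides; in two further pairs the barrier differs though the reaction energy does not.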